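How high is the barrier to turning the amide in these two molecules, and which of them comes out higher? Both geometries and energies were computed with a neural network potential, OrbMol v2. Start with the drawings: first `c1(c(c([n:4]n1C)[C:6](=[O:1])[NH:5][c:2]1nc(ccc1)C(F)(F)F)C)-c1ccc(F)cc1`, case A, then `[C:11]([C:12]1c2c(S(=O)(=O)N(C)C=1O)ccc(c2)Cl)(=[O:9])[NH:7][c:10]1c(cccc1)Cl`, case B. In each the step is a rotation about the bond from carbon to nitrogen in an N-aryl amide. The moving part reads the same way in both: a carbonyl carbon carries an oxygen and a nitrogen, and that nitrogen carries a hydrogen and an aromatic ring.

The neighbours are where the drawings part ways. In case A, C6 hangs on a pyrazole carbon whose ring neighbour is N4, and H5 can point toward that nitrogen. C2 belongs to a pyridine ring and is bonded to the ring nitrogen, with a trifluoromethyl group on the other flank of that nitrogen. In case B, C11 hangs on C12, a ring carbon double-bonded to a carbon that bears a hydroxyl group, whose hydrogen can point toward O9. C10 belongs to a benzene ring with a chlorine on the adjacent carbon. Further out, case A has a methyl group and a fluorophenyl ring on the pyrazole, plus a methyl group on its other ring nitrogen. Case B has a six-membered ring holding a sulfonyl sulfur and a methylated nitrogen, fused to a chlorinated benzene ring. The molecules differ in more than the groups beside the axis.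

Now the motion itself, atom by atom. C2 and H5 of case A trade places: C2 is on the side of O1 in the first minimum, H5 in the second minimum. C6-N5 of case A goes from 1.37 Å in the first minimum to 1.44 Å at the saddle and to 1.38 Å in the second minimum. The distance H5···N4 of case A reads 3.4 Å at the transition state, against 2.2 Å in the first minimum and 3.8 Å in the second minimum.

Same reading for the second drawing. C10 and H7 of case B trade places: C10 is on the side of O9 in the first minimum, H7 in the second minimum. C11-N7 of case B moves from 1.36 Å through 1.43 Å at the transition state to 1.37 Å. The group joined through C12-C11 of case B turns as well, and a turn about N7-C10 of case B comes with the motion.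

Then the energies. Counting starts at the starting minimum, in gas-phase electronic energy. The search gives a saddle point 18.3 kcal/mol above the start for case A and a barrier of 13.2 kcal/mol for case B. Each barrier comes from one starting conformer only. The second minimum of case A sits 8.7 kcal/mol above the first, and the second minimum of case B sits 7.8 kcal/mol above the first. The potential aims to copy ωB97M-V with def2-TZVPD. That is the level behind every energy in these notes. One way over the top was found in each molecule, and more may exist. Back to the opening question, then. The barrier of case A is 5.1 kcal/mol higher than that of case B.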